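`COC(=O)[CH2:1][C:8](C)(C)[O:9][C:6](SC)=[S:7]`

A methyl ester group sits on C1 and two methyl groups sit on C8 in the step `COC(=O)[CH2:1][C:8](C)(C)[O:9][C:6](SC)=[S:7]>>COC(=O)[CH:1]=[C:8](C)C.CS[C:6](=[O:9])[SH:7]`. The step drawn here, read from left to right, is a Chugaev elimination. On the left stands one molecule. C1 is a methylene carbon, with H1 as one of its two hydrogens, and it is bonded to C8, which bears no hydrogen. O9 joins C8 to C6, a thiocarbonyl carbon that carries a methylsulfanyl group and a double bond to S7. On the right stand two molecules. One is an unsaturated methyl ester, in which C1-C8 rises to a double bond, with one hydrogen left on C1. The other is a thiol, in which O9-C6 rises to a double bond, C6-S7 drops to a single bond, and C6 carries the methylsulfanyl group. H1 passes from C1 to S7, so H1-S7 is new on the product side and H1-C1 is gone. C8-O9 is gone as well, and O9 now belongs to the thiol molecule alone. Each reaction energy is taken between the separate, relaxed molecules of the two sides; the geometries come from B3LYP-D3(BJ)/def2-SVP and stay the same at both levels; the energies are electronic, in the gas phase. This step's reaction energy reads 10.0 kcal/mol at M06-2X/def2-TZVP and 9.4 kcal/mol at ωB97M-V/def2-TZVP; the shift is -0.6 kcal/mol. Within the class, over 224 counted steps, the median shift is -0.8 kcal/mol, with eight of ten between -1.3 kcal/mol and -0.3 kcal/mol; this step is not among those counted; it lies inside that span. With a further step of this class in hand, take 0.8 kcal/mol off its reaction energy at M06-2X/def2-TZVP to estimate the one at ωB97M-V/def2-TZVP; 0.5 kcal/mol is the margin (how far that span reaches from its median); that margin is on the change of level alone; in this class the margin exceeds half of the median shift (0.5 kcal/mol against 0.8 kcal/mol): eight of ten counted steps shift the same way, by anything from -1.3 kcal/mol to -0.3 kcal/mol, so the rule gives the direction rather than the size. On this step: 10.0 kcal/mol less 0.8 kcal/mol gives 9.2 kcal/mol; at ωB97M-V/def2-TZVP the calculation gives 9.4 kcal/mol; the two values lie 0.2 kcal/mol apart, inside the margin; without the median shift the two values lie 0.6 kcal/mol apart.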